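Take the cyclobutenone `O=C1C=C(Cl)[C@@H]1C(F)F`, drawn for the second path as `O=C1C=C(Cl)[C@H]1C(F)F`, and open its ring. The two drawings are mirror images, and either enantiomer can take either path. The ring has four atoms: a carbonyl carbon, a ring CH, a carbon bearing chlorine, and a saturated carbon bearing a hydrogen and the difluoromethyl group. Nothing is added and nothing leaves, and ring and open chain are isomers.

With labels, the first path reads `O=[C:2]1[CH:5]=[C:7](Cl)[C@@H:8]1C(F)F>>O=[C:2]=[CH:5]/[C:7](Cl)=[CH:8]\C(F)F`. The carbonyl carbon is C2, its CH neighbour is C5, the chlorine sits on C7, and the difluoromethyl group sits on C8. One bond breaks: C2-C8. Three others change order: C2-C5 rises to a double bond, C7-C8 rises to a double bond, and C5-C7 drops to a single bond. The chain that comes out carries a ketene at one end, and the chlorine stays on C7 throughout. That list of bonds is the same on both paths.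

What differs is the arrangement across the new C7-C8 double bond. One path ends in the E-alkene `O=C=C/C(Cl)=C\C(F)F`, the other in the Z-alkene `O=C=C/C(Cl)=C/C(F)F`. The atoms are joined in the same order in both products, and the two names mark the whole difference.

As a synthetic chemist, I have a short list of questions. How far apart are C2 and C8 when each path reaches its transition state? How high is each barrier? What energy separates each open chain from the ring?

Two conventions come before any answers. Energies are given in electronic energy at ωB97M-V/def2-TZVP//B3LYP-D3(BJ)/def2-SVP in the gas phase, unless something else is named, and a barrier is counted from the reactant at its lowest located minimum. Also, the bond orders are of Wiberg's kind, in the IAO basis, at B3LYP-D3(BJ)/def2-SVP.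

Start with the E-alkene path. The optimised structure has C2-C8 at 2.19 Å at the E-alkene transition state, and the E-alkene transition state is late. Now the second path, with the same bond in view. Its saddle point comes to C2-C8 at 2.12 Å at the Z-alkene transition state, and the Z-alkene transition state is central.

Next come the heights of these two saddle points above the starting ring. Going from the E-alkene path to the Z-alkene path lowers the barrier in electronic energy above the reactant at its lowest located minimum at ωB97M-V/def2-TZVP//B3LYP-D3(BJ)/def2-SVP in the gas phase by 1.1 kcal/mol, from 27.6 kcal/mol to 26.5 kcal/mol. With both barriers in hand, the Z-alkene path is favoured over the E-alkene path, of the paths computed.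

What about the other end of each path, once the chain is open and relaxed? The reaction energy in electronic energy between the separate, relaxed molecules of the two sides at ωB97M-V/def2-TZVP//B3LYP-D3(BJ)/def2-SVP in the gas phase on the E-alkene path, -0.9 kcal/mol, and that on the Z-alkene path, -1.6 kcal/mol, are about the same.

The method used for the geometries offers barriers of its own. There, the barrier in electronic energy above the reactant at its lowest located minimum at B3LYP-D3(BJ)/def2-SVP in the gas phase on the E-alkene path, 24.4 kcal/mol, and that on the Z-alkene path, 23.7 kcal/mol, are about the same.

Back at the saddle points, the one bond that breaks is the place to look. C2-C8 at the E-alkene transition state, 2.19 Å, is longer than that bond at the Z-alkene transition state, 2.12 Å. Does the C2-C8 distance at the transition state go along with the barrier here?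

In this pair the lower barrier in electronic energy above the reactant at its lowest located minimum at ωB97M-V/def2-TZVP//B3LYP-D3(BJ)/def2-SVP in the gas phase goes with the shorter C2-C8 distance at the transition state.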